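`CCC(=O)[C@@H:2]1[CH2:9][C:3](OC)=[N:1]1>>CCC(=O)/[CH:2]=[N:1]/[C:3](OC)=[CH2:9]`

`CO[C:3]1=[N:1][C@H:2](C2OCCO2)[CH2:9]1>>CO[C:3](/[N:1]=[CH:2]/C1OCCO1)=[CH2:9]`

Read from left to right, both reactions drawn here are of one class: each is a four-electron ring opening of a 1-azetine.

What stays the same in both reactions is the ring, its methoxy group and every bond that changes. Each reactant is a four-membered ring of three carbons and one nitrogen. Around the ring the atoms run N1, C2, C9, C3 and back to N1: C3 is double-bonded to N1 and carries the methoxy group, C9 is a methylene, and C2 carries one hydrogen and the varied group. In both reactions the C9-C2 bond breaks and the ring opens. The C9-C3 bond rises to a double bond, the N1-C2 bond rises to a double bond, and the C3-N1 bond drops to a single bond. The one group that is changed sits directly on C2, an atom that loses its bond to C9. In the propanoyl member that group is a ketone carbonyl, joined to C2 through its carbon and bearing an ethyl chain. In the 1,3-dioxolan-2-yl member it is joined to C2 through the ring carbon that stands between two oxygens. That saturated ring has five members. Each product is an open chain that runs from the terminal methylene C9 through C3, which keeps the methoxy group, and N1 to C2, which keeps its hydrogen and the varied group.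

Every barrier below is an electronic energy at B3LYP-D3(BJ)/def2-SVP; the energies in both media rest on the geometries optimised in the gas phase; a barrier means, for both members, the height above the reactant at its lowest located minimum; two barriers that lie 1.0 kcal/mol or less apart count as too close to call.

The propanoyl member's barrier stands at 34.1 kcal/mol and the 1,3-dioxolan-2-yl member's at 38.1 kcal/mol in the gas phase; the gap is 4.0 kcal/mol, and the lower barrier is the propanoyl member's.

The barriers in a conductor-like polarizable continuum model of toluene are 34.2 kcal/mol for the propanoyl member and 38.0 kcal/mol for the 1,3-dioxolan-2-yl member; the propanoyl member's is the lower by 3.8 kcal/mol.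

Between the gas phase and the conductor-like model of toluene the two barriers move by +0.1 kcal/mol (the propanoyl member) and -0.1 kcal/mol (the 1,3-dioxolan-2-yl member); the 1,3-dioxolan-2-yl member's barrier less the propanoyl member's makes a gap of +4.0 kcal/mol before the change and of +3.8 kcal/mol after, a move of 0.2 kcal/mol.

Across 399 counted pairs of 336 reactions in this class, a barrier's move has a median size of 0.2 kcal/mol, a gap's move one of 0.2 kcal/mol, and eight of ten gaps move by no more than 0.5 kcal/mol; counted over the 266 pairs whose gap is called in the gas phase: the same order in the conductor-like model of toluene in 256, the other order in none, too close to call in 10; this pair is among those counted.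

As for a further pair of this class, take the gap in the gas phase as the estimate of the gap in the conductor-like model of toluene, usually to within 0.5 kcal/mol; against a gap's 0.2 kcal/mol, a barrier's own median move is 0.2 kcal/mol: no more; none of these numbers says how accurate the continuum model is.

This pair's own move of the gap, 0.2 kcal/mol, lies within the 0.5 kcal/mol of eight in ten; the pair's order holds: the propanoyl member has the lower barrier in the gas phase and in the conductor-like model of toluene.

How often such an estimate holds was counted on some computed cases of the class; for further cases it may hold less often.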